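The forecaster had before it the two drawn structures, the list of bonds that change, the method and the medium. It had no optimised geometry, no energy, no bond order. The reactant is `[H]/N=C/[CH:9](/[N:4]=[N:8]/[H])[OH:1]`, and the product is `[H]/N=C/[C:9]([NH:4][NH2:8])=[O:1]`. In the reactant, C9 carries the hydrogen H9, the hydroxyl group made of O1 and H1, and the azo unit that begins at N4 and ends at N8. In the product, both hydrogens sit on nitrogen. Four bonds are therefore remade: C9-H9 breaks and N4-H9 forms, while O1-H1 breaks and N8-H1 forms. Alongside these, C9-O1 rises to a double bond and N4-N8 drops to a single bond. H9 moves only to the neighbouring atom; H1 has to cross from O1 to the terminal nitrogen of the azo unit.

From this the forecaster reasoned in two strands. It thought that the shift of H9 from carbon to the adjacent nitrogen would be the costly part, since such a migration should pass through a tight three-centre arrangement and should have to loosen a stiff, weakly polarised bond. The transfer of H1 was expected to be the easy part, because the forecaster judged the hydroxyl hydrogen to be acidic and the terminal nitrogen to be basic. On the distances, the forecaster concluded that N8-H1 should already be fairly short at the saddle point, and that N4-H9 should still be long there. The forecaster argued that the product would lie well below the reactant, and that this driving force would pull the saddle point toward the reactant side. Weighing that pull against the demanding migration, it expected a transition state that would be central overall. For the barrier, the forecaster reasoned that the cost of the migration would be eased by the accompanying transfer and by the driving force, and it expected the result to remain high all the same.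

The geometry comes first. In the optimised saddle point the reacting atoms form a ring of six atoms. The migrating hydrogen H9 stands between its two partners, with a C9-H9 distance of 1.27 Å at the transition state and an N4-H9 distance of 1.53 Å. For this forming bond, the forecast of 1.40 Å for N4-H9 came out 0.13 Å too short, which counts as a hit. The other hydrogen is found with an O1-H1 distance of 1.94 Å and an N8-H1 distance of 1.04 Å. The forecast of 1.25 Å for N8-H1 came out 0.21 Å too long.

How far each bond has come is a matter of bond orders, and a convention is needed: by bond order is meant the Wiberg bond order in the IAO basis, by charge the IAO charge, at B3LYP-D3(BJ)/def2-SVP. For the pair of bonds at H1, O1-H1 has made 92% of its change in bond order at the transition state, and N8-H1 has made 88% of its change in bond order. For the pair at H9, C9-H9 has made 44% of its change in bond order, and N4-H9 has made 33% of its change in bond order. The calculation also reports that on average the four forming and breaking bonds stand at 64% of their change in bond order. On the position of the saddle point along the path, the blind forecast that the transition state would be central does not hold: this is a late transition state.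

The energy remains. Its convention is stated once: barriers are counted from the minimum at the reactant end of the path; unless something else is named they are given in electronic energy, in the gas phase, at ωB97M-V/def2-TZVP//B3LYP-D3(BJ)/def2-SVP. The two ends of the path are separated by a -26.8 kcal/mol reaction energy in electronic energy between the minima at the two ends of the path at ωB97M-V/def2-TZVP//B3LYP-D3(BJ)/def2-SVP in the gas phase. The climb to the saddle point is obtained as a barrier in electronic energy above the minimum at the reactant end of the path at ωB97M-V/def2-TZVP//B3LYP-D3(BJ)/def2-SVP in the gas phase that comes to 36.4 kcal/mol. Against this value, the blind forecast of 48.0 kcal/mol for the barrier in electronic energy above the minimum at the reactant end of the path at ωB97M-V/def2-TZVP//B3LYP-D3(BJ)/def2-SVP in the gas phase came out 11.6 kcal/mol too high.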